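Look at the two molecules as drawn before you think about any energy. The azide `Fc1ccc([N:5]=[N+:3]=[N-:9])cc1` carries a fluorophenyl ring on N5, while N9 at the other end of the chain bears nothing. The alkene `C[C:4]1=[CH:6]C1` is a three-membered ring whose C4 carries a methyl group and whose C6 carries a hydrogen. Which bonds must appear? N5-C4 forms and N9-C6 forms, and the reacting atoms close a ring of five atoms at the transition state, giving `C[C@:4]12C[C@H:6]1[N:9]=[N:3][N:5]2c1ccc(F)cc1`.

How high would you put the climb from the structures alone? The forecaster reasoned that turning the ring's two alkene carbons into saturated ones should release energy stored in the small ring. It expected the climb to be easier than with an ordinary alkene. The methyl group and the fluorophenyl group should change the barrier only slightly, the forecaster thought. For the reaction energy, the forecaster argued that two new single bonds would replace weaker bonding, and that the relief in the small ring should push the product further down.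

Now you need a convention: barriers are counted from the separated molecules; unless something else is named they are given in electronic energy, in the gas phase, at ωB97M-V/def2-TZVP//B3LYP-D3(BJ)/def2-SVP. For this saddle point the calculation gives a barrier in electronic energy above the separated molecules at ωB97M-V/def2-TZVP//B3LYP-D3(BJ)/def2-SVP in the gas phase that comes to 14.5 kcal/mol. On the climb, the blind forecast of 13.0 kcal/mol for the barrier in electronic energy above the separated molecules at ωB97M-V/def2-TZVP//B3LYP-D3(BJ)/def2-SVP in the gas phase was 1.5 kcal/mol too low, which counts as a hit. The product side comes out with a reaction energy in electronic energy between the separate, relaxed molecules of the two sides at ωB97M-V/def2-TZVP//B3LYP-D3(BJ)/def2-SVP in the gas phase that comes to -54.3 kcal/mol. The blind forecast of -45.0 kcal/mol for the reaction energy in electronic energy between the separate, relaxed molecules of the two sides at ωB97M-V/def2-TZVP//B3LYP-D3(BJ)/def2-SVP in the gas phase was 9.3 kcal/mol too high.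

From where else can you count? The two partners form a complex, and from that starting point the same saddle point has a barrier in electronic energy above the complex of the two partners at ωB97M-V/def2-TZVP//B3LYP-D3(BJ)/def2-SVP in the gas phase that comes to 19.4 kcal/mol. At the level of the geometry, counted from the complex of the two partners the barrier in electronic energy at B3LYP-D3(BJ)/def2-SVP in the gas phase is 6.3 kcal/mol higher than counted from the separated molecules. Keep basis-set superposition in mind: with a double-zeta basis, partners that sit close use each other's basis functions, so the complex and the saddle point both come out a few kcal/mol too low relative to the separated molecules.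

What do other levels say on the same geometries? You find that keeping the structures of the saddle point and of the minima on both sides as B3LYP-D3(BJ)/def2-SVP gave them, the barrier in electronic energy above the separated molecules in the gas phase is 9.1 kcal/mol at B3LYP-D3(BJ)/def2-SVP, 9.4 kcal/mol at PBE0-D3(BJ)/def2-SVP, 12.1 kcal/mol at PBE0-D3(BJ)/def2-TZVP and 14.5 kcal/mol at ωB97M-V/def2-TZVP. Against the geometry's own level, in electronic energy in the gas phase, the change from B3LYP-D3(BJ)/def2-SVP to PBE0-D3(BJ)/def2-SVP//B3LYP-D3(BJ)/def2-SVP moves the barrier, counted from the separated molecules, by 0.3 kcal/mol, which counts as about the same. With the other basis, in electronic energy in the gas phase, the change from B3LYP-D3(BJ)/def2-SVP to PBE0-D3(BJ)/def2-TZVP//B3LYP-D3(BJ)/def2-SVP raises the barrier, counted from the separated molecules, by 3.0 kcal/mol.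

And the medium? For the first model, going from the gas phase to a conductor-like polarizable continuum model of toluene at B3LYP-D3(BJ)/def2-SVP, in electronic energy, moves the barrier, counted from the separated molecules, by 0.5 kcal/mol, which counts as about the same. For the second, going from the gas phase to a conductor-like polarizable continuum model of acetonitrile at B3LYP-D3(BJ)/def2-SVP, in electronic energy, moves the barrier, counted from the separated molecules, by 0.9 kcal/mol, which counts as about the same.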